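`[CH:9]#[N+:4][NH-:3].O=[N+]([O-])/[CH:6]=[CH:8]/C1CC1`

Look for C9-C6 and N3-C8, the two bonds to be made, and for what has to give way, in `[CH:9]#[N+:4][NH-:3].O=[N+]([O-])/[CH:6]=[CH:8]/C1CC1>>O=[N+]([O-])[C@@H:6]1[CH:9]=[N:4][NH:3][C@H:8]1C1CC1`. The step drawn here, read from left to right, is a 1,3-dipolar cycloaddition of a nitrile imine to an alkene.

The three-atom partner is `[CH:9]#[N+:4][NH-:3]`, a small open chain with C9 at one end and N3 at the other. C9 carries one hydrogen and is drawn with a triple bond to N4. N4 stands in the middle, has the formal positive charge and is joined by a single bond to N3. N3 has the formal negative charge and one hydrogen of its own.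

The alkene partner is `O=[N+]([O-])/[CH:6]=[CH:8]/C1CC1`. Its double bond runs between C6 and C8, each with one hydrogen, and the two substituents are drawn trans across it. C6 holds the nitro group through its nitrogen, and C8 holds a cyclopropyl group, a three-membered carbon ring that stays intact as drawn.

In the step, C9 of the chain joins C6 of the alkene, so the C9-C6 bond forms, and the other end of the chain, N3, joins C8, so the N3-C8 bond forms. Two bonds form and none breaks outright: what gives way is bond order. C9-N4 drops from a triple bond to a double bond, and C6-C8 drops to a single bond.

The product `O=[N+]([O-])[C@@H:6]1[CH:9]=[N:4][NH:3][C@H:8]1C1CC1` has a new five-membered ring made of C6, C9, N4, N3 and C8, with both formal charges gone. C6 now bears the nitro group and C8 the cyclopropyl group, each with one hydrogen and a defined configuration as drawn, C9 keeps its hydrogen on a carbon-nitrogen double bond, and N3 keeps its hydrogen.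

Both barriers are electronic energies in the gas phase, counted from the separated molecules, on geometries from B3LYP-D3(BJ)/def2-SVP. This step's barrier is 8.8 kcal/mol at B3LYP/def2-SVP and 2.1 kcal/mol at B3LYP-D3(BJ)/def2-SVP: it moves by -6.7 kcal/mol. Of its class 173 steps are computed alike: for them that move has a median of -6.6 kcal/mol, and eight of ten lie between -7.9 kcal/mol and -5.7 kcal/mol: this step lies inside that span. A next step of this class computed alike: its barrier at B3LYP/def2-SVP plus the class's median, give or take 1.3 kcal/mol, is what to expect at B3LYP-D3(BJ)/def2-SVP: it held in eight of ten or more of these steps. Tried on this step: 2.2 kcal/mol expected, 2.1 kcal/mol found at B3LYP-D3(BJ)/def2-SVP: off by 0.1 kcal/mol, inside the allowance.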